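Two bonds carry the change in `C[SiH:6](C)[CH2:1]/[CH:4]=[CH:8]/c1ccc(C#N)cc1>>C[SiH:6](C)[C@H:8](c1ccc(C#N)cc1)[CH:4]=[CH2:1]`: Si6-C8 forms and Si6-C1 breaks. Silicon, with its two methyl groups and its hydrogen, has to let go of C1, the methylene end of the chain, and take hold of C8, the carbon bearing the cyanophenyl ring. Along the chain, C1-C4 rises to a double bond and C4-C8 drops to a single bond. As drawn, from left to right, this step is a 1,3-silyl shift of an allylsilane.

The drawing shows what has to change and gives no energy. A sceptic needs two things from the calculation. How high does the saddle point stand above the reactant? And how far apart do the answers lie from one level to another? The saddle point and the minima on both sides were optimised at B3LYP-D3(BJ)/def2-SVP, and each of the other levels is a single point on those structures. Barriers are counted from the reactant at its lowest located minimum; unless something else is named they are given in electronic energy, in the gas phase, at B3LYP-D3(BJ)/def2-SVP.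

The figure to start from is a barrier of 46.2 kcal/mol in electronic energy above the reactant at its lowest located minimum at B3LYP-D3(BJ)/def2-SVP in the gas phase. What does a second basis set give on those structures? The answer is a barrier of 45.3 kcal/mol in electronic energy above the reactant at its lowest located minimum at B3LYP-D3(BJ)/def2-TZVP//B3LYP-D3(BJ)/def2-SVP in the gas phase. Next comes another family of levels, again with two basis sets. Its first member gives a barrier of 44.6 kcal/mol in electronic energy above the reactant at its lowest located minimum at PBE0-D3(BJ)/def2-SVP//B3LYP-D3(BJ)/def2-SVP in the gas phase. Its second member gives a barrier of 43.1 kcal/mol in electronic energy above the reactant at its lowest located minimum at PBE0-D3(BJ)/def2-TZVP//B3LYP-D3(BJ)/def2-SVP in the gas phase. A third family remains to be asked. One member gives a barrier of 49.2 kcal/mol in electronic energy above the reactant at its lowest located minimum at ωB97X-D/def2-SVP//B3LYP-D3(BJ)/def2-SVP in the gas phase. The other gives a barrier of 48.8 kcal/mol in electronic energy above the reactant at its lowest located minimum at ωB97X-D/6-311+G(d,p)//B3LYP-D3(BJ)/def2-SVP in the gas phase.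

The far end of the path needs the same scrutiny: where does the product stand against the reactant? The first family has a reaction energy of 5.4 kcal/mol in electronic energy between the separate, relaxed molecules of the two sides at B3LYP-D3(BJ)/def2-SVP in the gas phase, and then a reaction energy of 5.0 kcal/mol in electronic energy between the separate, relaxed molecules of the two sides at B3LYP-D3(BJ)/def2-TZVP//B3LYP-D3(BJ)/def2-SVP in the gas phase. The second family has a reaction energy of 5.5 kcal/mol in electronic energy between the separate, relaxed molecules of the two sides at PBE0-D3(BJ)/def2-SVP//B3LYP-D3(BJ)/def2-SVP in the gas phase, and then a reaction energy of 5.4 kcal/mol in electronic energy between the separate, relaxed molecules of the two sides at PBE0-D3(BJ)/def2-TZVP//B3LYP-D3(BJ)/def2-SVP in the gas phase. The third family has a reaction energy of 4.5 kcal/mol in electronic energy between the separate, relaxed molecules of the two sides at ωB97X-D/def2-SVP//B3LYP-D3(BJ)/def2-SVP in the gas phase, and then a reaction energy of 3.7 kcal/mol in electronic energy between the separate, relaxed molecules of the two sides at ωB97X-D/6-311+G(d,p)//B3LYP-D3(BJ)/def2-SVP in the gas phase.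

One question is left for the barrier: measured against the level of the optimisation, how large is each shift, and which way does it go? Within the first family, going from B3LYP-D3(BJ)/def2-SVP to B3LYP-D3(BJ)/def2-TZVP//B3LYP-D3(BJ)/def2-SVP, in electronic energy in the gas phase, moves the barrier, counted from the reactant at its lowest located minimum, by 1.0 kcal/mol, which counts as about the same. Turning to the second family, going from B3LYP-D3(BJ)/def2-SVP to PBE0-D3(BJ)/def2-SVP//B3LYP-D3(BJ)/def2-SVP, in electronic energy in the gas phase, lowers the barrier, counted from the reactant at its lowest located minimum, by 1.7 kcal/mol. For its other member, going from B3LYP-D3(BJ)/def2-SVP to PBE0-D3(BJ)/def2-TZVP//B3LYP-D3(BJ)/def2-SVP, in electronic energy in the gas phase, lowers the barrier, counted from the reactant at its lowest located minimum, by 3.1 kcal/mol. In the third family, going from B3LYP-D3(BJ)/def2-SVP to ωB97X-D/def2-SVP//B3LYP-D3(BJ)/def2-SVP, in electronic energy in the gas phase, raises the barrier, counted from the reactant at its lowest located minimum, by 3.0 kcal/mol. Its remaining member closes the account: going from B3LYP-D3(BJ)/def2-SVP to ωB97X-D/6-311+G(d,p)//B3LYP-D3(BJ)/def2-SVP, in electronic energy in the gas phase, raises the barrier, counted from the reactant at its lowest located minimum, by 2.6 kcal/mol.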